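`C/[CH:9]=[CH:1]/[CH:7]=[CH:5]\[C:6](c1ncco1)=[C:3]=O`

A methyl group and a hydrogen sit on C9, the end carbon of the chain, and C3, the other reacting atom, is the central carbon of a ketene, double-bonded to oxygen and to C6, in the step `C/[CH:9]=[CH:1]/[CH:7]=[CH:5]\[C:6](c1ncco1)=[C:3]=O>>C[C@H:9]1[CH:1]=[CH:7][CH:5]=[C:6](c2ncco2)[C:3]1=O`. The step drawn here, read from left to right, is a six-electron ring closure of a dienylketene to a cyclohexa-2,4-dienone. C6, next to C3, carries an oxazole ring, attached through the ring carbon that lies between nitrogen and oxygen. The reactant `C/[CH:9]=[CH:1]/[CH:7]=[CH:5]\[C:6](=[C:3]=O)c1ncco1` is an open chain: C6 is joined by a single bond to C5, C5-C7 is a double bond drawn cis, C7 is joined by a single bond to C1, and C1-C9 is a double bond drawn trans. The product `C[C@H:9]1[CH:1]=[CH:7][CH:5]=[C:6](c2ncco2)[C:3]1=O` is a cyclic ketone with a ring of six carbon atoms. C3-C9 forms as the new bond and closes the ring through C3, C6, C5, C7, C1 and C9. No bond breaks as drawn. C3-C6, C5-C7 and C1-C9 each drop to a single bond. C6-C5 and C7-C1 each rise to a double bond. The ketone carbon C3 now lies between C6 and C9, and C9, with its methyl group, its hydrogen, C1 and C3, is a stereocentre. Each reaction energy is taken between the reactant and the product, each at its lowest located minimum; the two levels differ in how the energy is computed, not in the structures: the geometries are those of B3LYP-D3(BJ)/def2-SVP; all energies are electronic energies in the gas phase. The reaction energy of this step is -22.8 kcal/mol at M06-2X/def2-TZVP, -24.8 kcal/mol at ωB97M-V/def2-TZVP; that is a shift of -2.0 kcal/mol. For this class (127 counted steps), the median shift is -2.3 kcal/mol, with eight of ten between -3.1 kcal/mol and -1.8 kcal/mol; this step is among those counted and lies inside that span. For a further step of this class, its reaction energy at M06-2X/def2-TZVP less 2.3 kcal/mol stands for the one at ωB97M-V/def2-TZVP, give or take 0.8 kcal/mol, that span's farthest reach from its median; the margin tells how well the one level can stand in for the other in this class, not how accurate either is. On this step: -22.8 kcal/mol less 2.3 kcal/mol gives -25.1 kcal/mol; at ωB97M-V/def2-TZVP the calculation gives -24.8 kcal/mol, 0.3 kcal/mol away, inside the margin.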